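`COc1c[n:7][c:4]([N:3]=[N+:1]=[N-:2])s1>>COc1c[n:7]2[c:4](s1)[n:3][n:1][n:2]2`

`Fc1c[n:7][c:4]([N:3]=[N+:1]=[N-:2])s1>>Fc1c[n:7]2[n:2][n:1][n:3][c:4]2s1`

Read from left to right, both reactions drawn here are of one class: each is an azide-tetrazole ring closure.

Same in both: a five-membered thiazole ring of one nitrogen, one sulfur and three carbons, with an azide chain on the ring carbon between the nitrogen and the sulfur. In the labels, C4 is that carbon and N7 the ring nitrogen. The chain runs out from C4 through N3 and N1 to N2, with N1 the central atom, formally positive, and N2 the terminal atom, formally negative. The end of the chain bonds to the ring nitrogen: N7-N2 forms. That is the one new bond in each reaction, and no bond breaks. C4-N3, drawn single in the reactant, gains double-bond character. N7-C4, drawn double in the reactant, drops to a single bond. The changed group sits on the other ring carbon bonded to sulfur: a methoxy group in the methoxy member, a fluorine atom in the fluoro member. That carbon's ring neighbours are the sulfur and the ring carbon bearing hydrogen, so the group stands further off from C4 and N7. Each product is bicyclic: a new five-membered tetrazole ring of four nitrogens and one carbon, fused to the thiazole ring, with the changed group still in its place.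

Each structure is the one optimised at B3LYP-D3(BJ)/def2-SVP, whatever the level of its energy; two barriers that lie 1.0 kcal/mol or less apart count as too close to call; the kind of energy and the medium stay the same throughout: electronic energy, in the gas phase; the two barriers have the same kind of zero: the reactant at its lowest located minimum.

At M06-2X/def2-TZVP the barrier is 26.7 kcal/mol for the methoxy member and 25.6 kcal/mol for the fluoro member, a gap of 1.1 kcal/mol with the fluoro member as the lower.

The barriers at ωB97M-V/def2-TZVP are 22.7 kcal/mol for the methoxy member and 21.6 kcal/mol for the fluoro member: the two lie 1.1 kcal/mol apart, and the fluoro member has the lower barrier.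

The methoxy member's barrier moves by -4.0 kcal/mol from M06-2X/def2-TZVP to ωB97M-V/def2-TZVP, the fluoro member's by -4.0 kcal/mol; the gap, the fluoro member's barrier less the methoxy member's, stays at -1.1 kcal/mol: unchanged to the tenth.

Taking the counted pairs of the class together, 424 pairs of 368 reactions, a barrier's move has a median size of 3.5 kcal/mol, a gap's move one of 0.1 kcal/mol, and eight of ten gaps move by no more than 0.1 kcal/mol; counted over the 58 pairs whose gap is called at M06-2X/def2-TZVP: the same order at ωB97M-V/def2-TZVP in 51, the other order in none, too close to call in 7; the count takes in this pair too.

As for a further pair of this class, the estimate of the gap at ωB97M-V/def2-TZVP is the gap at M06-2X/def2-TZVP, to within 0.1 kcal/mol in eight cases of ten; the barriers themselves move at least twice as far: 3.5 kcal/mol in the median against 0.1 kcal/mol; these numbers are on the change of level alone, not on how true either level is.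

This pair's gap moves by 0.0 kcal/mol, within the allowance of 0.1 kcal/mol; the fluoro member has the lower barrier at M06-2X/def2-TZVP and at ωB97M-V/def2-TZVP alike: the order holds.

How often such an estimate holds was counted on some computed cases of the class; for further cases it may hold less often.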